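Notes to self on the bromo-substituted allyl vinyl ether. On seeing `C=COCC(=C)Br` the forecaster thought of a sigmatropic shift through a ring of the six reacting atoms, taken in the chair arrangement that was asked about.

What the drawings say, labels from `Br[C:8]([CH2:7][O:1][CH:6]=[CH2:2])=[CH2:4]>>Br[C:8](=[CH2:7])[CH2:4][CH2:2][CH:6]=[O:1]`. The chain runs C2, C6, O1, C7, C8, C4, with bromine on C8. C2-C4 forms and O1-C7 breaks. C6-O1 rises to a double bond, and C7-C8 rises to a double bond as well. C2-C6 drops to a single bond, and so does C8-C4. The product `C=C(Br)CCC=O` is an aldehyde that keeps a bromine-bearing alkene at the other end of the chain.

Now the reasoning from the structures alone. The forecaster reasoned that the step should release plenty of free energy, because a carbonyl group would replace an alkene and the allylic ether bond would be traded for a carbon-carbon single bond. Such a driving force should push the saddle point toward the reactant side, but the forecaster judged that the six-membered ring would change its bonds fairly evenly. The guess for the position of the saddle point was therefore central. For the barrier, the forecaster assumed the usual range of the unsubstituted rearrangement in the gas phase as a starting point. The forecaster argued that the bromine on C8 would withdraw electrons by induction and could steady some positive character at the end of the allyl part (the latter probably a mistake, since bromine on the middle carbon should instead destabilise such a charge), so it expected a slight reduction against the parent. For the geometry, the forecaster pictured a forming bond that would still be well beyond a single bond and a breaking bond that would be only moderately stretched.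

On to the optimised saddle point, geometry before energies. It is a chair with the six reacting atoms in the ring, and it has a single imaginary frequency of 527i cm-1. Along the reaction coordinate, the path runs in one stage. The new carbon-carbon contact comes out with C2-C4 measuring 2.27 Å at the transition state, against C2-C4 measuring 1.54 Å at the product end of the path. The blind forecast of 2.25 Å for C2-C4 at the transition state is 0.02 Å shorter than the calculated value and counts as a hit. The ether bond starts with O1-C7 measuring 1.41 Å at the reactant end of the path and shows O1-C7 measuring 1.85 Å at the transition state. For this distance, the forecast of 1.95 Å for O1-C7 is 0.10 Å longer than the calculated value and counts as a hit.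

Convention before going on: by bond order is meant the Wiberg bond order in the IAO basis, by charge the IAO charge, at B3LYP-D3(BJ)/def2-SVP. In the ring the calculation finds a bond order of 0.34 for C2-C4 at the transition state and a bond order of 0.49 for O1-C7. The four bonds that only change order carry a bond order of 1.37 for C6-O1, a bond order of 1.35 for C7-C8 and a bond order of 1.52 for C2-C6; the fourth has a bond order of 1.52 for C8-C4. As a measure of progress, the two forming and breaking bonds have made 42% of their change in bond order on average. Where that places the saddle point: the blind forecast that the transition state would be central holds: the transition state is central.

Charges, for later reference, each at both ends of the climb. O1 goes from a charge of -0.32 e on O1 at the reactant end of the path to a charge of -0.40 e on O1 at the transition state. C7 has a charge of -0.04 e on C7 at the reactant end of the path and a charge of -0.12 e on C7 at the transition state.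

Energies. Convention once: what follows is free energy (low modes after Grimme, 1 M) at PBE0-D3(BJ)/def2-SVP on geometries from B3LYP-D3(BJ)/def2-SVP in the gas phase wherever nothing else is named, with each barrier counted from the reactant at its lowest located minimum. The overall change is a reaction energy of -19.9 kcal/mol in free energy (low modes after Grimme, 1 M) between the separate, relaxed molecules of the two sides at PBE0-D3(BJ)/def2-SVP//B3LYP-D3(BJ)/def2-SVP in the gas phase. A continuum check on the medium: going from the gas phase to the SMD (solvation model based on density) continuum model of toluene at B3LYP-D3(BJ)/def2-SVP, in electronic energy, lowers the barrier, counted from the reactant at its lowest located minimum, by 1.3 kcal/mol. With the other medium, going from the gas phase to the SMD (solvation model based on density) continuum model of acetonitrile at B3LYP-D3(BJ)/def2-SVP, in electronic energy, lowers the barrier, counted from the reactant at its lowest located minimum, by 2.2 kcal/mol. Other functionals on the same geometries give a 28.1 kcal/mol barrier in free energy (low modes after Grimme, 1 M) above the reactant at its lowest located minimum at B3LYP-D3(BJ)/def2-SVP in the gas phase. A second one gives a 32.3 kcal/mol barrier in free energy (low modes after Grimme, 1 M) above the reactant at its lowest located minimum at ωB97M-V/def2-TZVP//B3LYP-D3(BJ)/def2-SVP in the gas phase. The reference number for these notes is a 30.3 kcal/mol barrier in free energy (low modes after Grimme, 1 M) above the reactant at its lowest located minimum at PBE0-D3(BJ)/def2-SVP//B3LYP-D3(BJ)/def2-SVP in the gas phase. Against it, the blind forecast of 29.0 kcal/mol for the barrier in free energy (low modes after Grimme, 1 M) above the reactant at its lowest located minimum at PBE0-D3(BJ)/def2-SVP//B3LYP-D3(BJ)/def2-SVP in the gas phase lies 1.3 kcal/mol under the calculated value and counts as a hit.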